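`C[C:6](C)=[S+:3][O-:2].Brc1ccc([C:1]#[CH:4])cc1`

Read from the labelled atoms, the bonds to be made and broken lie among C1, O2, S3, C4 and C6 in `C[C:6](C)=[S+:3][O-:2].Brc1ccc([C:1]#[CH:4])cc1>>C[C:6]1(C)[S:3][O:2][C:1](c2ccc(Br)cc2)=[CH:4]1`. As drawn, from left to right, this step is a 1,3-dipolar cycloaddition of a sulfine (a thiocarbonyl oxide) to an alkyne.

Two bonds have to be made, C6-C4 and O2-C1, and no bond between the reacting atoms is drawn as broken outright. In the sulfine, C6 carries two methyl groups and is double-bonded to S3. S3 bears a formal positive charge and is singly bonded to O2, which bears a formal negative charge. The sulfine thus offers a chain of three atoms, with C6 and O2 as its ends. The alkyne is terminal: C4 carries one hydrogen, while C1 carries a benzene ring with a bromine atom para to the alkyne. As drawn, the carbon end of the chain, C6, joins the hydrogen-bearing C4, and the oxygen end, O2, joins the aryl-bearing C1. C6-S3 drops to a single bond. C4-C1 is a triple bond in the alkyne and a double bond in the product. S3-O2 is drawn as a single bond on both sides. The methyl groups, the benzene ring and its bromine atom take part in no bond change. What is new in the product is a ring of five atoms, closed by C6-C4 and O2-C1 and running through S3. In it, C6 is a saturated carbon bearing two methyl groups, S3 and C4, and S3 and O2 carry no formal charge. C1 bears the aryl ring and O2, and C4 keeps its hydrogen.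

Counted from the separated molecules: electronic energies, gas phase, geometries from B3LYP-D3(BJ)/def2-SVP throughout. 13.1 kcal/mol at B3LYP-D3(BJ)/def2-SVP, 23.8 kcal/mol at ωB97M-V/def2-TZVP: this step's barrier moves by +10.7 kcal/mol between the two. Its class, 511 steps computed alike, has a median of +10.6 kcal/mol for that change, with eight of ten from +9.5 kcal/mol to +11.7 kcal/mol: this step lies inside that span. What to allow for on a next step of this class computed alike: 1.1 kcal/mol around the barrier at B3LYP-D3(BJ)/def2-SVP with the class's median added, as in eight of ten or more of these steps. This step's own sum, 23.7 kcal/mol, misses its barrier at ωB97M-V/def2-TZVP by 0.1 kcal/mol: within the allowance.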